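What can be read off the drawing before any energy is quoted? In `CO[C:4]#[CH:8]` the methoxy group sits on C4, and C8 carries a hydrogen, with a triple bond joining the two carbons. In `[NH:1]=[NH+:3][NH-:2]` three nitrogens form a chain, each bearing one hydrogen. N1 stands at one end, double-bonded to N3, which holds the positive formal charge; N2, at the other end, holds the negative one. In `CO[C:4]1=[CH:8][NH:1][NH:3][NH:2]1` the atoms C4, C8, N1, N3 and N2 make up a five-membered ring, and the methoxy group is still on C4. Two new bonds are needed: N1-C8 forms and N2-C4 forms. N1-N3 drops to a single bond, and C8-C4, drawn triple in the alkyne, is drawn double in the ring.

The drawing leaves two questions open. How high is the saddle point between these two sides, and how much does that number depend on the level? At the saddle point the reacting atoms form a ring of five atoms. It and the minima on both sides were optimised at B3LYP-D3(BJ)/def2-SVP in gas phase, and every other level here is a single point on those geometries. What follows is electronic energy at B3LYP-D3(BJ)/def2-SVP in the gas phase wherever nothing else is named, with each barrier counted from the separated molecules.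

What, then, does the geometry's own level say? The calculation gives a barrier of 10.5 kcal/mol in electronic energy above the separated molecules at B3LYP-D3(BJ)/def2-SVP in the gas phase. For the step as a whole it finds a reaction energy in electronic energy between the separate, relaxed molecules of the two sides at B3LYP-D3(BJ)/def2-SVP in the gas phase that comes to -59.5 kcal/mol.

What happens if only the basis set is exchanged, giving B3LYP-D3(BJ)/def2-TZVP? Single points there yield a barrier of 14.3 kcal/mol in electronic energy above the separated molecules at B3LYP-D3(BJ)/def2-TZVP//B3LYP-D3(BJ)/def2-SVP in the gas phase. The same single points supply a reaction energy in electronic energy between the separate, relaxed molecules of the two sides at B3LYP-D3(BJ)/def2-TZVP//B3LYP-D3(BJ)/def2-SVP in the gas phase that comes to -52.8 kcal/mol. What is the size of the shift in the barrier? Set against B3LYP-D3(BJ)/def2-SVP, B3LYP-D3(BJ)/def2-TZVP//B3LYP-D3(BJ)/def2-SVP raises the barrier, counted from the separated molecules, by 3.9 kcal/mol, both in electronic energy in the gas phase.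

And what if the basis set stays and another functional comes in, giving ωB97X-D/def2-SVP? On the same geometries the calculation arrives at a barrier of 12.9 kcal/mol in electronic energy above the separated molecules at ωB97X-D/def2-SVP//B3LYP-D3(BJ)/def2-SVP in the gas phase. The whole step comes out with a reaction energy in electronic energy between the separate, relaxed molecules of the two sides at ωB97X-D/def2-SVP//B3LYP-D3(BJ)/def2-SVP in the gas phase that comes to -66.2 kcal/mol. One last thing has to be known, the shift for this barrier. Set against B3LYP-D3(BJ)/def2-SVP, ωB97X-D/def2-SVP//B3LYP-D3(BJ)/def2-SVP raises the barrier, counted from the separated molecules, by 2.5 kcal/mol, both in electronic energy in the gas phase.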